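Put yourself in the seat of somebody who has only the two drawings. The forecaster thought at once of a diazo compound adding across a triple bond to close a ring. Look at what is drawn: `CC[C:6](C)=[N+:7]=[N-:1].C[C:5]#[C:4]Br>>CC[C@@:6]1(C)[N:7]=[N:1][C:5](C)=[C:4]1Br`. To keep the names straight, partner A is `CC[C:6](C)=[N+:7]=[N-:1]`, which bears N1, C6 and N7, and partner B is `C[C:5]#[C:4]Br`, which bears C4 and C5. C6 carries an ethyl and a methyl group, C4 carries the bromine, and C5 carries a methyl group. The new bonds are C6-C4 and N1-C5, and with them the product has a ring of five atoms.

How did the reasoning go from there? The forecaster reasoned that the alkyl groups on the diazo carbon would make that carbon a good nucleophile. It reasoned that the bromine would pull the empty orbital of the alkyne down somewhat, and that the carbon bearing the bromine should be the more electrophilic of the two. The forecaster judged this activation to be mild. It thought that the two alkyl groups at the diazo carbon would add to the cost, and that bending a linear alkyne would add to it as well. The barrier was therefore expected to lie a little above what the forecaster thought usual for an activated partner.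

What about the geometry? The forecaster argued that the carbon-carbon contact should be driven by the stronger orbital interaction, so it should be the shorter of the two at the saddle point. The nitrogen-carbon contact was expected to be the longer one. The forecaster pictured both distances as still long against the final bonds, with the alkyne expected to be only partly bent, and it concluded that the transition state would be early.

Now you turn to the calculation, and geometry comes ahead of energy. The reacting atoms form a ring of five atoms at the saddle point, and the path has a single stage. Where does the carbon-carbon contact stand? The optimised saddle point has C6-C4 measuring 2.33 Å at the transition state. The forecast of 2.22 Å for C6-C4 was 0.11 Å too short, which counts as a hit. For scale, the finished ring has C6-C4 measuring 1.50 Å at the product end of the path. Then the other contact: the same structure shows N1-C5 measuring 2.40 Å at the transition state. On that distance, the forecast of 2.50 Å for N1-C5 was 0.10 Å too long, which counts as a hit. In the product you find N1-C5 measuring 1.44 Å at the product end of the path.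

How far have the bonds come? You need a convention for that question: charges are IAO charges and bond orders are Wiberg bond orders in the IAO basis, at B3LYP-D3(BJ)/def2-SVP. With it in hand, C6-C4 has covered 25% of the way to its product bond order at the transition state, and N1-C5 has covered 19% of the way to its product bond order. Side by side, the bond order of C6-C4 at the transition state, 0.25, and that of N1-C5, 0.20, are about the same. The triple bond keeps a C4-C5 bond order of 2.53 at the transition state. For the pair of new bonds, the two forming bonds have made 22% of their change in bond order on average. The blind forecast that the transition state would be early holds: the saddle point is early.

Does charge move between the two molecules? In the calculation, partner A has given up 0.16 e of charge at the transition state.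

Now the energies, and you need a convention again: the level is ωB97M-V/def2-TZVP//B3LYP-D3(BJ)/def2-SVP in the gas phase and the energies are given in electronic energy, unless something else is named; a barrier is counted from the separated molecules. What does it cost to bend the two molecules into the shape they have at the saddle point? As computed, the electronic distortion energy of partner A at B3LYP-D3(BJ)/def2-SVP in the gas phase, 11.9 kcal/mol, and that of partner B, 11.4 kcal/mol, are about the same. Against that cost stands an electronic interaction energy of -17.0 kcal/mol between the two distorted partners at the transition state at B3LYP-D3(BJ)/def2-SVP in the gas phase. The medium can be asked about too: going from the gas phase to the SMD (solvation model based on density) continuum model of acetonitrile at B3LYP-D3(BJ)/def2-SVP, in electronic energy, raises the barrier, counted from the separated molecules, by 1.3 kcal/mol. At the far end of the path the ring closure comes with a reaction energy in electronic energy between the separate, relaxed molecules of the two sides at ωB97M-V/def2-TZVP//B3LYP-D3(BJ)/def2-SVP in the gas phase that comes to -67.2 kcal/mol. And how high is the climb itself? The calculation arrives at a barrier in electronic energy above the separated molecules at ωB97M-V/def2-TZVP//B3LYP-D3(BJ)/def2-SVP in the gas phase that comes to 9.8 kcal/mol. Set against this number, the blind forecast of 17.0 kcal/mol for the barrier in electronic energy above the separated molecules at ωB97M-V/def2-TZVP//B3LYP-D3(BJ)/def2-SVP in the gas phase was 7.2 kcal/mol too high.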